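`C[CH2:1][OH:4].C1CC1[C:5](C1CC1)=[O:3]`

Notes for later. In the alcohol, C1 carries a methyl group, a second hydrogen, H1 and the oxygen O4, and O4 carries H4. In the other molecule, C5 carries two cyclopropyl groups and a double bond to O3. As drawn: `C[CH2:1][OH:4].C1CC1[C:5](C1CC1)=[O:3]>>C[CH:1]=[O:4].C1CC1[CH:5](C1CC1)[OH:3]`.

As drawn, from left to right, this step is an uncatalysed transfer of two hydrogens from an alcohol to a carbonyl group.

Reading the drawing, H1-C1 and O4-H4 break while H1-C5 and H4-O3 form. C1-O4 rises to a double bond and C5-O3 drops to a single bond. So H1 goes from C1 to C5, and H4 goes from O4 to O3. On the right of the arrow C1 keeps its methyl group and its second hydrogen, and C5 keeps both cyclopropyl groups.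

The forecaster reasoned that both hydrogens would move through a single cyclic arrangement with no ion or radical in between, so the path should run in one stage. The forecaster thought the barrier would be set by a hydride-like hydrogen migrating between two carbons with little polarisation to help it. It reasoned that H4 would shift easily toward O3 and that H1 would need C5 to pyramidalise, so H4-O3 should change before H1-C5. The forecaster concluded that the step would be close to thermoneutral, so the transition state should be central.

Now the path itself. What follows is electronic energy at B3LYP-D3(BJ)/def2-SVP in the gas phase, with each barrier counted from the complex of the two partners, wherever nothing else is named. Also, by bond order is meant the Wiberg bond order in the IAO basis.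

For H1 and H4 in the calculation, 27% of the way along the stretch of the path in which the bonds change, the electronic energy at B3LYP-D3(BJ)/def2-SVP in the gas phase lies 21.2 kcal/mol above the complex of the two partners; H1-C5 measures 1.67 Å (bond order 0.11), H4-O3 measures 1.46 Å (0.17), H1-C1 measures 1.12 Å (0.82), O4-H4 measures 0.99 Å (0.70).

Where does the transition state lie? The transition state is reached at 49% of the stretch of the path in which the bonds change. The blind forecast that the transition state would be central holds: at the transition state the four forming and breaking bonds stand, on average, at 54% of their change in bond order; under 40% counts as early and over 60% as late, so it is central; the per cent of the stretch measures something else, the place on the way.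

How high does the transition state stand? The step carries a 39.7 kcal/mol barrier above the complex of the two partners, in electronic energy at ωB97M-V/def2-TZVP//B3LYP-D3(BJ)/def2-SVP in the gas phase. Along the path itself it carries a 35.6 kcal/mol barrier above the complex of the two partners, in electronic energy at B3LYP-D3(BJ)/def2-SVP in the gas phase. The blind forecast of 40.0 kcal/mol for the barrier in electronic energy above the complex of the two partners at B3LYP-D3(BJ)/def2-SVP in the gas phase came out 4.4 kcal/mol too high.

The blind forecast that the path would run in one stage holds: the path runs in one stage.

Do H4-O3 and H1-C5 change one after the other? The forecast that H4-O3 would change before H1-C5 along the path does not hold: along the path H4-O3 and H1-C5 change together. H4-O3 has made half of its change by 47% of the stretch of the path in which the bonds change, and H1-C5 has made half of its change by 50% of that stretch.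

Beyond the transition state the atoms to watch are again H1 and H4: 94% of the way along the stretch of the path in which the bonds change, the electronic energy at B3LYP-D3(BJ)/def2-SVP in the gas phase lies 22.6 kcal/mol above the complex of the two partners; H1-C5 measures 1.11 Å (bond order 0.84), H4-O3 measures 0.98 Å (0.76), H1-C1 measures 1.78 Å (0.08), O4-H4 measures 1.65 Å (0.11).

The point at 94% of that stretch is not the path's end: its energy stands 11.4 kcal/mol above the minimum at the product end of the path. The calculation gives a reaction energy that comes to 11.2 kcal/mol between the minima at the two ends of the path, in electronic energy at B3LYP-D3(BJ)/def2-SVP in the gas phase. At this level and between these minima, the step is more uphill than the forecaster's guess of close to thermoneutral.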